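Start with the drawing, since that is where a synthetic chemist looks: `C[C:2]1=[C:1](c2ccco2)[CH2:5][C:6](=O)[O:9][CH2:3]1>>C[C:2]([C:1](c1ccco1)=[CH2:5])=[CH2:3].O=[C:6]=[O:9]`. The left side is a six-membered ring holding one oxygen. C1 carries a furan ring and C2 carries a methyl group, and these two carbons share the ring double bond. C1 is also joined to the methylene C5, which sits next to the carbonyl carbon C6. C6 is bound to the ring oxygen O9, and O9 is bound to the second methylene, C3, which closes the ring at C2.

Comparing the two sides, two bonds break, C5-C6 and C3-O9. C6 leaves with both its oxygens as carbon dioxide, and O9-C6 rises to a double bond. C1-C2 drops to a single bond, while C5-C1 and C2-C3 each rise to a double bond. The furan ring and the methyl group stay where they were, now on the diene.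

As drawn, from left to right, this step is a retro-hetero-Diels-Alder loss of carbon dioxide from a 3,6-dihydro-2-pyranone to a diene.

How high is the climb to the saddle point? How much does that figure depend on the level used? What does the reaction energy come to?

The saddle point and the minima on both sides were optimised at B3LYP-D3(BJ)/def2-SVP, and each further level is a single point on those geometries. The level is B3LYP-D3(BJ)/def2-SVP in the gas phase and the energies are given in electronic energy, unless something else is named; a barrier is counted from the reactant at its lowest located minimum. The starting figure for this ring is a barrier of 38.0 kcal/mol in electronic energy above the reactant at its lowest located minimum at B3LYP-D3(BJ)/def2-SVP in the gas phase.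

Now the single points, one functional after another. The first gives a barrier of 37.5 kcal/mol in electronic energy above the reactant at its lowest located minimum at B3LYP/6-31G(d)//B3LYP-D3(BJ)/def2-SVP in the gas phase. The second has a barrier of 39.1 kcal/mol in electronic energy above the reactant at its lowest located minimum at B3LYP/def2-SVP//B3LYP-D3(BJ)/def2-SVP in the gas phase. Next stands a barrier of 36.4 kcal/mol in electronic energy above the reactant at its lowest located minimum at B3LYP-D3(BJ)/6-31G(d)//B3LYP-D3(BJ)/def2-SVP in the gas phase. A different functional brings a barrier of 47.5 kcal/mol in electronic energy above the reactant at its lowest located minimum at M06-2X/6-31G(d)//B3LYP-D3(BJ)/def2-SVP in the gas phase. The last single point gives a barrier of 46.4 kcal/mol in electronic energy above the reactant at its lowest located minimum at ωB97X-D/def2-SVP//B3LYP-D3(BJ)/def2-SVP in the gas phase.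

Now the balance between the ring on one side and the diene with carbon dioxide on the other. The geometry's own level has a reaction energy in electronic energy between the separate, relaxed molecules of the two sides at B3LYP-D3(BJ)/def2-SVP in the gas phase that comes to 6.3 kcal/mol. The first single point gives a reaction energy in electronic energy between the separate, relaxed molecules of the two sides at B3LYP/6-31G(d)//B3LYP-D3(BJ)/def2-SVP in the gas phase that comes to 2.8 kcal/mol. The second has a reaction energy in electronic energy between the separate, relaxed molecules of the two sides at B3LYP/def2-SVP//B3LYP-D3(BJ)/def2-SVP in the gas phase that comes to 2.2 kcal/mol. Next stands a reaction energy in electronic energy between the separate, relaxed molecules of the two sides at B3LYP-D3(BJ)/6-31G(d)//B3LYP-D3(BJ)/def2-SVP in the gas phase that comes to 6.9 kcal/mol. Then comes a reaction energy in electronic energy between the separate, relaxed molecules of the two sides at M06-2X/6-31G(d)//B3LYP-D3(BJ)/def2-SVP in the gas phase that comes to 10.4 kcal/mol. The last single point gives a reaction energy in electronic energy between the separate, relaxed molecules of the two sides at ωB97X-D/def2-SVP//B3LYP-D3(BJ)/def2-SVP in the gas phase that comes to 8.9 kcal/mol.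

What I want next is each barrier set against the geometry's own level, in the same sequence. To begin, going from B3LYP-D3(BJ)/def2-SVP to B3LYP/6-31G(d)//B3LYP-D3(BJ)/def2-SVP, in electronic energy in the gas phase, moves the barrier, counted from the reactant at its lowest located minimum, by 0.5 kcal/mol, which counts as about the same. Next, going from B3LYP-D3(BJ)/def2-SVP to B3LYP/def2-SVP//B3LYP-D3(BJ)/def2-SVP, in electronic energy in the gas phase, raises the barrier, counted from the reactant at its lowest located minimum, by 1.1 kcal/mol. For the third single point, going from B3LYP-D3(BJ)/def2-SVP to B3LYP-D3(BJ)/6-31G(d)//B3LYP-D3(BJ)/def2-SVP, in electronic energy in the gas phase, lowers the barrier, counted from the reactant at its lowest located minimum, by 1.6 kcal/mol. Then, going from B3LYP-D3(BJ)/def2-SVP to M06-2X/6-31G(d)//B3LYP-D3(BJ)/def2-SVP, in electronic energy in the gas phase, raises the barrier, counted from the reactant at its lowest located minimum, by 9.5 kcal/mol. Finally, going from B3LYP-D3(BJ)/def2-SVP to ωB97X-D/def2-SVP//B3LYP-D3(BJ)/def2-SVP, in electronic energy in the gas phase, raises the barrier, counted from the reactant at its lowest located minimum, by 8.5 kcal/mol. Outside that comparison, for steps of this kind the more reliable ωB97M-V/def2-TZVP puts the reaction energy about 4 kcal/mol lower than ωB97X-D/def2-SVP does, which would make it about +5 kcal/mol for this step. ωB97M-V/def2-TZVP also gives this step a barrier of 43.9 kcal/mol.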